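Start at the reactant end of the path, where no bond has begun to change, and take the reaction as drawn: `Fc1cccc([C@H:6]([F:2])[CH2:8][SiH3:1])c1>>Fc1cccc([CH:6]=[CH2:8])c1.[F:2][SiH3:1]`. As drawn, from left to right, this step is a four-centre beta-elimination of a 2-substituted ethylsilane.

The reactant, `Fc1cccc([C@H:6]([F:2])[CH2:8][SiH3:1])c1`, is a benzene ring carrying a short two-carbon chain with silicon at its end. Reading the chain from the ring outward, C6 comes straight off the ring and holds one hydrogen and F2, and it is drawn as a stereocentre with a defined configuration. Next along is C8, a methylene carbon with two hydrogens. At the end of the chain sits Si1, a silicon with three hydrogens. So silicon and fluorine stand on neighbouring carbons, with the aryl ring on the fluorine-bearing carbon and nothing but hydrogens beside the silicon on C8. The ring holds a second fluorine, meta to the chain. That ring fluorine carries no label and takes no part in the bond changes as drawn.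

Now the bookkeeping, as I do it for any step I plan on a page. Four atoms are involved: Si1, C8, C6 and F2. In the reactant they run in a line of bonds, Si1-C8, C8-C6 and C6-F2, and the new bond joins the two ends of that line. Si1-F2 forms. Si1-C8 breaks. C6-F2 breaks. That makes two bonds broken and one made. C8-C6 rises to a double bond. No hydrogen moves anywhere in the drawing.

One molecule goes in and two come out. `Fc1cccc([CH:6]=[CH2:8])c1` is the alkene, a styrene: C6 keeps its hydrogen and the aryl ring, C8 keeps its two hydrogens as a methylene end, and the stereocentre at C6 is gone. The ring and its fluorine come through untouched. `[F:2][SiH3:1]` is fluorosilane: Si1 keeps its three hydrogens and holds F2 in place of C8. The carbon skeleton ends up in one product, and the silyl group with the migrated fluorine ends up in the other.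

A bond's progress is the share made of its change in Wiberg bond order from end to end of the path; the energies, electronic, in the gas phase, at B3LYP-D3(BJ)/def2-SVP, count from the minimum at the reactant end of the path. The step has a barrier of 31.9 kcal/mol and a reaction energy of -15.4 kcal/mol. At the saddle point Si1-F2 measures 1.88 Å (bond order 0.34), Si1-C8 measures 2.07 Å (bond order 0.58) and C6-F2 measures 1.93 Å (bond order 0.29). The 117 steps of its class, computed alike, have a median of 54% for how far the three forming and breaking bonds have come at the saddle point, and eight of ten lie between 51% and 58%; here it is 51% on the mean: this step lies at the lower edge of that span, within a point of its end. Cut in two at their median reaction energy, -7.2 kcal/mol, these steps stand so: the more downhill half has its saddle points at a median of 54%, the other half at 55%: within a point of each other: in this class the two halves do not part; this step is of the more downhill half. Its class beside two others computed alike, in the order of their median reaction energies; each gives that median and the median of how far the bonds have come at the saddle points: a transfer of two hydrogens from a dihydroarene to an alkene, drawn as one step, 33 steps: -39.0 kcal/mol, 40%; a haloboration of an alkyne, boron and the halogen adding to one side over four centres, 35 steps: -12.2 kcal/mol, 41%; this step's class, 117 steps: -7.2 kcal/mol, 54%. A next step of this step's class has 4 points to allow for around the class's median: eight of ten or more of its steps keep within that.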